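`c1([nH]c(cc[n:11]1[C@:10]1([C@@H:5]([C@H:7]([O:9]C(C)=O)[CH2:2][O:8][C@H:4]1[O:3]C)[O:1]C(=O)C)[F:6])=O)=O`

Across this step every bond stays in place, and with it every stereocentre, the methoxy group on C4, the fluorine F6 and the uracil ring on C10, and the acetate groups at O1 and O9. The molecule is `c1([nH]c(cc[n:11]1[C@:10]1([C@@H:5]([C@H:7]([O:9]C(C)=O)[CH2:2][O:8][C@H:4]1[O:3]C)[O:1]C(=O)C)[F:6])=O)=O`. The moving part is the ring C4-C10-C5-C7-C2-O8, and its torsions are the coordinates to follow. C10 is the quaternary carbon, bonded to F6, N11, C4 and C5, while C4 is bonded to both O3 and O8, and C2 is the ring methylene. The substituents ride along on these ring atoms. What happens here is a tetrahydropyran ring moving out of its chair. The chair is the one in which O3 on C4 is axial, F6 on C10 is axial, N11 on C10 is equatorial, O1 on C5 is equatorial and O9 on C7 is axial. A neural network potential named OrbMol v2 yielded the energies and coordinates.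

The forecaster weighed what the ring would lose and gain on leaving the chair. The forecaster saw the ring oxygen O8 well placed to donate into the C4-O3 bond, with the methoxy torsion well set, and judged that leaving the chair would weaken that overlap at a cost in energy. F6 also stood opposite O3 across the C4-C10 bond, a favourable opposition of dipoles that twisting would disturb. Against this, F6 and O9 shared one face as an axial pair, a real electrostatic and steric strain that a twist-boat could relieve by splaying them apart. The uracil ring on C10 was expected to rotate out of the way yet still hinder eclipsing around C10-C5 and C10-C4 in the transition region, while the acetate on O1 had to pass near it. Weighing the extra eclipsing against a start already strained by the axial pair, and allowing some gas-phase stabilisation of the twist-boat from carbonyl or ring hydrogen contacts, the forecaster set the barrier slightly below that of plain oxane. The twist-boat was placed modestly above the chair.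

The calculation locates both ends of the step and the saddle point between them, and a full answer reads them in order, geometry first and energies after. The two minima are a chair and a twist-boat. The potential mimics ωB97M-V in def2-TZVPD. At the transition state the total pucker of the ring comes to 0.57 Å; it is 0.54 Å in the chair and 0.77 Å in the twist-boat. The measure is gas-phase electronic energy, from the starting minimum. From the chair, the ring makes a climb of 10.3 kcal/mol to the saddle point. One starting conformer underlies the barrier. The guess for the barrier, 9.5 kcal/mol, came out 0.8 kcal/mol too low.

The energies of the end point come next. Counted from the start, the final form is 5.2 kcal/mol higher. The twist-boat meets 5.1 kcal/mol for the reverse step. For the end minus the start the forecast was 4.0 kcal/mol, 1.2 kcal/mol too low.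

The answer closes by marking the limits of the path. Whether this chair is the lower of the two was not computed. The inverted chair lies beyond this step and was not computed.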